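`O=[N+]([O-])[C:8]1=[CH:6]CCC1.C[C:5](=[O:2])[O:7][OH:9]`

A nitro group sits right on C8, one end of the double bond in the five-membered ring. C6, the other end, carries a hydrogen and a ring methylene. On the peracid, O9 holds H9 and is joined through O7 to the carbonyl carbon C5, which bears O2 and a methyl group. The step as drawn is `O=[N+]([O-])[C:8]1=[CH:6]CCC1.C[C:5](=[O:2])[O:7][OH:9]>>O=[N+]([O-])[C@:8]12CCC[C@H:6]1[O:9]2.C[C:5]([OH:2])=[O:7]`.

The step drawn here, read from left to right, is an epoxidation of an alkene by a peracid (the Prilezhaev reaction).

Reading both sides, C8-O9, C6-O9 and H9-O2 form, while O9-H9 and O9-O7 break. C8-C6 drops to a single bond, C5-O2 drops to a single bond, and O7-C5 rises to a double bond.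

From these structures one would expect the nitro group to pull density out of the double bond. The forecaster reasoned that a peracid attacks as an electrophile and that electron-poor double bonds react slowly. The barrier should then stand above that of the same ring without the nitro group. The forecaster judged that trading the oxygen-oxygen bond, the peracid's oxygen-hydrogen bond and one bond of the alkene for two carbon-oxygen bonds and a new oxygen-hydrogen bond should pay strongly. An epoxide next to a nitro group should be somewhat destabilized, so the forecaster inferred a less favourable reaction energy than for an alkene without the group.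

For the numbers, unless something else is named, barriers are counted from the separated molecules and given in electronic energy, in the gas phase, at ωB97M-V/def2-TZVP//B3LYP-D3(BJ)/def2-SVP. The calculation gives the step a barrier of 26.5 kcal/mol above the separated molecules, in electronic energy at ωB97M-V/def2-TZVP//B3LYP-D3(BJ)/def2-SVP in the gas phase.

The blind forecast of 22.0 kcal/mol for the barrier in electronic energy above the separated molecules at ωB97M-V/def2-TZVP//B3LYP-D3(BJ)/def2-SVP in the gas phase came out 4.5 kcal/mol too low.

Zero-point energy comes next, with a barrier of 26.0 kcal/mol above the separated molecules, in electronic energy with zero-point energy at ωB97M-V/def2-TZVP//B3LYP-D3(BJ)/def2-SVP in the gas phase. Enthalpy shows a barrier of 26.0 kcal/mol above the separated molecules, in enthalpy at ωB97M-V/def2-TZVP//B3LYP-D3(BJ)/def2-SVP in the gas phase. The harmonic free energy brings a barrier of 37.4 kcal/mol above the separated molecules, in free energy (harmonic, 1 atm) at ωB97M-V/def2-TZVP//B3LYP-D3(BJ)/def2-SVP in the gas phase. Treating the low modes after Grimme brings a barrier of 38.7 kcal/mol above the separated molecules, in free energy (low modes after Grimme, 1 atm) at ωB97M-V/def2-TZVP//B3LYP-D3(BJ)/def2-SVP in the gas phase.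

A standard state is the reference at which the free energy of dissolved molecules is counted, a set number of moles per litre in place of a set pressure. On that footing the harmonic treatment gives a barrier of 35.5 kcal/mol above the separated molecules, in free energy (harmonic, 1 M) at ωB97M-V/def2-TZVP//B3LYP-D3(BJ)/def2-SVP in the gas phase. The low-mode treatment then comes to a barrier of 36.8 kcal/mol above the separated molecules, in free energy (low modes after Grimme, 1 M) at ωB97M-V/def2-TZVP//B3LYP-D3(BJ)/def2-SVP in the gas phase.

Now for the same geometries under other methods. Keeping the structures of the saddle point and of the minima on both sides as B3LYP-D3(BJ)/def2-SVP gave them, the barrier in electronic energy above the separated molecules in the gas phase is 13.9 kcal/mol at B3LYP-D3(BJ)/def2-SVP, 18.2 kcal/mol at B3LYP/6-31G(d), 13.0 kcal/mol at B3LYP-D3(BJ)/6-31G(d), 28.0 kcal/mol at M06-2X/6-311+G(d,p) and 26.5 kcal/mol at ωB97M-V/def2-TZVP. Set against the geometry's own level, from B3LYP-D3(BJ)/def2-SVP to B3LYP/6-31G(d)//B3LYP-D3(BJ)/def2-SVP the barrier, counted from the separated molecules, rises by 4.3 kcal/mol; both barriers are in electronic energy in the gas phase. With the dispersion term kept, from B3LYP-D3(BJ)/def2-SVP to B3LYP-D3(BJ)/6-31G(d)//B3LYP-D3(BJ)/def2-SVP the barrier, counted from the separated molecules, moves by 0.9 kcal/mol: the two values count as about the same; both barriers are in electronic energy in the gas phase. Then from B3LYP-D3(BJ)/def2-SVP to M06-2X/6-311+G(d,p)//B3LYP-D3(BJ)/def2-SVP the barrier, counted from the separated molecules, rises by 14.1 kcal/mol; both barriers are in electronic energy in the gas phase.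

That leaves where the step leads. The separated molecules show a -51.8 kcal/mol reaction energy between the separate, relaxed molecules of the two sides, in electronic energy at ωB97M-V/def2-TZVP//B3LYP-D3(BJ)/def2-SVP in the gas phase.

The blind forecast of -44.0 kcal/mol for the reaction energy in electronic energy between the separate, relaxed molecules of the two sides at ωB97M-V/def2-TZVP//B3LYP-D3(BJ)/def2-SVP in the gas phase came out 7.8 kcal/mol too high.

The path's ends show a -53.6 kcal/mol reaction energy between the minima at the two ends of the path, in electronic energy at ωB97M-V/def2-TZVP//B3LYP-D3(BJ)/def2-SVP in the gas phase. The geometry's own level gives a -50.6 kcal/mol reaction energy between the minima at the two ends of the path, in electronic energy at B3LYP-D3(BJ)/def2-SVP in the gas phase.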